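Look at the ring in `CCC[n:8]1[n:3][n:4][c:9](C)[n:2]1`: a propyl group sits on N8 and a methyl group sits on C9. Five atoms make up that ring, four nitrogens and one carbon, so this is a tetrazole. Walk round it and you meet N8, N3, N4, C9, N2 and then N8 again. C9 is the only carbon of the ring, and it stands between N2 and N4. What does each ring atom carry? N8 carries the propyl group, C9 carries the methyl group, and N2, N3 and N4 carry nothing beyond their ring neighbours.

Now write the whole change: `CCC[n:8]1[n:3][n:4][c:9](C)[n:2]1>>CCC[N-:8][N+:2]#[C:9]C.[N:3]#[N:4]`. What has left the ring? N3 and N4, which are neighbours, go off as a molecule of dinitrogen, `[N:3]#[N:4]`. Which bonds have to go for that? Each of the two atoms has one ring neighbour outside the pair: N3 has N8, and N4 has C9. So two bonds break, N8-N3 and C9-N4, and no new bond forms between atoms that were apart.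

What stays behind? Read `C[C:9]#[N+:2][N-:8]CCC` from one end: the propyl group, N8, N2, C9, the methyl group. N8 keeps its propyl group and its bond to N2, and N2 keeps its bond to C9, so a chain of three atoms carries a substituent at each end. The drawing gives N8 a formal minus charge and N2 a formal plus charge, with a triple bond between N2 and C9. The drawing also gives a triple bond between N3 and N4. One neutral ring becomes two neutral molecules, one of them a nitrile imine. How high is the barrier to this cleavage?

Energies are electronic, at B3LYP-D3(BJ)/def2-SVP; the barrier is counted from the minimum at the reactant end of the path; each number in a solvent rests on single points at the gas-phase geometries and is set against the gas phase; 0.5 kcal/mol or less counts as about the same. The calculation gives this cleavage a barrier of 44.8 kcal/mol in the gas phase. In the conductor-like model acetonitrile raises the barrier by 2.6 kcal/mol and toluene raises it by 1.5 kcal/mol. In SMD acetonitrile raises the barrier by 3.5 kcal/mol and toluene raises it by 2.3 kcal/mol. Between the conductor-like model and SMD the barrier differs most for acetonitrile: by 0.9 kcal/mol, SMD's being the higher.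

The charges are IAO charges. The labelled atoms are the ring atoms as drawn, N2, N3, N4, N8 and C9: C9-N4 and N8-N3 break, and C9-N2 and N3-N4 gain bond order. The labelled atoms bear 0.47 e less charge, whatever its sign, at the transition state than at the reactant end of the path. Of every 100 steps computed alike whose labelled atoms bear over 0.10 e less charge, signs aside, at the transition state, acetonitrile in the conductor-like model lowers the barrier in 30, leaves it about the same in 35 and raises it in 35: this step is one of the 35 with the higher barrier; in SMD acetonitrile raises this step's barrier.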